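Exam question: what happens, bond by bond and energy by energy, in the step `N#C[C@H:8]1[C:9](=O)[CH:6]=[C:4]1c1ccncc1>>N#C/[CH:8]=[C:4](\c1ccncc1)[CH:6]=[C:9]=O`?

How long is C9-C8 at the saddle point that opens this ring?

As drawn, from left to right, this step is an electrocyclic ring opening of a cyclobutenone to a vinylketene.

The reactant holds a ring of four carbons: C8, C9, C6 and C4. C9 carries the carbonyl oxygen, C8 carries the cyano group and one hydrogen, C6 carries one hydrogen, and C4 carries the pyridine ring. C9-C8 breaks. C9-C6 rises to a double bond, C4-C8 rises to a double bond, and C6-C4 drops to a single bond.

By bond order is meant the Wiberg bond order in the IAO basis, by charge the IAO charge, at B3LYP-D3(BJ)/def2-SVP. How stretched is the breaking bond at the saddle point, how far have the other ring bonds moved, and which end of the breaking bond takes up charge?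

The optimised structures have C9-C8 at 1.60 Å at the reactant end of the path and C9-C8 at 2.12 Å at the transition state. The saddle-point structure has C9-C8 with a bond order of 0.39, and C9-C8 has covered 58% of the way to its product bond order. Around the ring, the same geometry has C9-C6 with a bond order of 1.30, C4-C8 with a bond order of 1.20 and C6-C4 with a bond order of 1.42.

Now the charges. At the carbonyl end of the breaking bond stand 0.39 e on C9 at the reactant end of the path and 0.42 e on C9 at the transition state. At the other end stand -0.21 e on C8 at the reactant end of the path and -0.29 e on C8 at the transition state.

Where between reactant and product does this structure lie? The saddle point is central, and the path runs in one stage.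

How high is the climb to this point? The level is ωB97M-V/def2-TZVP//B3LYP-D3(BJ)/def2-SVP in the gas phase, the energies are given in electronic energy and a barrier is counted from the minimum at the reactant end of the path, unless something else is named. The calculation gives a barrier of 21.6 kcal/mol in electronic energy above the minimum at the reactant end of the path at ωB97M-V/def2-TZVP//B3LYP-D3(BJ)/def2-SVP in the gas phase.

And with a continuum medium around the molecule? At B3LYP-D3(BJ)/def2-SVP, in electronic energy, the SMD (solvation model based on density) continuum model of acetonitrile in place of the gas phase raises the barrier, counted from the minimum at the reactant end of the path, by 1.5 kcal/mol.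

Where does the step end? The path closes with a -2.8 kcal/mol reaction energy in electronic energy between the minima at the two ends of the path at ωB97M-V/def2-TZVP//B3LYP-D3(BJ)/def2-SVP in the gas phase.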